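What happens, bond by bond, in `CC(=O)[N-:7]/[N+:8](C)=[N:1]/C.N#CC[C:6]#[CH:4]>>CC(=O)[N:7]1[N:8](C)[N:1](C)[C:6](CC#N)=[CH:4]1`, and what can be said of its barrier?

As drawn, from left to right, this step is a 1,3-dipolar cycloaddition of an azimine to an alkyne.

Two bonds have to be made, N1-C6 and N7-C4, and none of the drawn bonds has to be broken outright. The double bond N1-N8 drops to a single bond, and the triple bond C6-C4 drops to a double bond.

Now look at what sits at each reacting atom. The azimine is a chain of three nitrogens, running from N7 through N8 to N1. N7 bears the formal negative charge and an acetyl group. N8, the middle atom, bears the formal positive charge and a methyl group. N1 bears the other methyl group. In the alkyne, C4 bears a hydrogen and C6 bears a cyanomethyl group.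

The new bonds close a five-membered ring, and the product as drawn has no formal charges. Each of its three ring nitrogens is singly bonded to three neighbours.

The structures are the gas-phase ones throughout, and a solvent model is laid on them in single-point calculations; all barriers rest on electronic energies from B3LYP-D3(BJ)/def2-SVP; barriers are heights above the separated molecules. From a conductor-like polarizable continuum model of acetonitrile to the SMD (solvation model based on density) continuum model of acetonitrile this step's barrier goes from 11.0 kcal/mol to 10.3 kcal/mol: a change of -0.7 kcal/mol. With 418 steps of this class counted, the median of the shifts is -1.0 kcal/mol, and -1.5 kcal/mol to -0.5 kcal/mol is the span of eight in ten; this step belongs to those counted and lies within that span. Turning to a further step of this class, the class's rule gives that step's barrier in the SMD model of acetonitrile as the one in the conductor-like model of acetonitrile less 1.0 kcal/mol, the margin being 0.5 kcal/mol, the span's greatest distance from the median; the margin is on the shift alone, not on how true either model is. Worked through for this step, 11.0 kcal/mol less 1.0 kcal/mol equals 10.0 kcal/mol; the barrier computed in the SMD model of acetonitrile is 10.3 kcal/mol; the gap, 0.3 kcal/mol, lies inside the margin; with nothing taken off the gap would be 0.7 kcal/mol.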